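What could the forecaster see, and what not? It saw the structures, the bonds that change, the method and the medium. It saw no number from the calculation. I start where it started.

The reactant is `CCO[C@@H](C)C=O`. With labels it is `C[C@@H:9](C=O)[O:2][CH2:6][CH3:3]`. An ethoxy group hangs on C9 through O2. C9 also carries H9, a methyl group and the formyl group. The products are methane, `[CH4:3]`, and `C[C:9](=C[O-])[O+:2]=[CH2:6]`. I read off the changes. C3-C6 breaks. C9-H9 breaks. C3-H9 forms. The reacting atoms C9, O2, C6, C3 and H9 make a ring of five atoms.

Now the forecaster's reasoning. The forecaster pictured C3 leaving C6 and picking up H9 from C9 in one motion. It reasoned that a methyl carbon should be a poor acceptor for hydrogen, since nothing would support the negative character it would have to carry. The forecaster argued that a ring of five should be awkward for passing a hydrogen between two carbons. The forecaster held that the charge-separated product, with no surroundings to support it, should lie high above the neutral reactant. From that it expected a costly barrier. It also inferred that the transition state should look like the product. H9 was expected to sit closer to C3 than to C9, with C9-H9 stretched.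

I turn to the geometry. At the start the calculation gives C3-C6 at 1.52 Å at the reactant end of the path and C9-H9 at 1.11 Å. At the saddle point it gives 1.34 Å for C3-H9 and 2.26 Å for C3-C6 and 1.48 Å for C9-H9 at the transition state. Methane ends with C3-H9 at 1.10 Å at the product end of the path.

How far has each bond gone? A convention is needed: by bond order is meant the Wiberg bond order in the IAO basis, by charge the IAO charge, at B3LYP-D3(BJ)/def2-SVP. The calculation gives C3-H9 with a bond order of 0.53 at the transition state and C6-O2 with a bond order of 1.26. For the two breaking bonds, the bond order of C3-C6 at the transition state, 0.40, and that of C9-H9, 0.39, are about the same. As a mean, on average the three forming and breaking bonds stand at 58% of their change in bond order at the transition state. The calculation also gives a synchronicity of 0.97 at the transition state, and along the path the bonds change in one stage.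

What about charge on the methyl carbon? The calculation gives -0.40 e on C3 at the reactant end of the path. At the saddle point it gives -0.53 e on C3 at the transition state.

Now the energies. One convention again: what follows is electronic energy at M06-2X/def2-TZVP on geometries from B3LYP-D3(BJ)/def2-SVP in the gas phase wherever nothing else is named, with each barrier counted from the minimum at the reactant end of the path. The calculation gives a reaction energy of 62.8 kcal/mol in electronic energy between the minima at the two ends of the path at M06-2X/def2-TZVP//B3LYP-D3(BJ)/def2-SVP in the gas phase. For the climb it gives a 91.0 kcal/mol barrier in electronic energy above the minimum at the reactant end of the path at M06-2X/def2-TZVP//B3LYP-D3(BJ)/def2-SVP in the gas phase.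

I go through the guesses one by one. On the height: the blind forecast of 82.0 kcal/mol for the barrier in electronic energy above the minimum at the reactant end of the path at M06-2X/def2-TZVP//B3LYP-D3(BJ)/def2-SVP in the gas phase came out 9.0 kcal/mol too low. On the new bond to hydrogen: the blind forecast of 1.40 Å for C3-H9 at the transition state came out 0.06 Å too long, which counts as a hit. On the old bond to hydrogen: the forecast of 1.45 Å for C9-H9 came out 0.03 Å too short, which counts as a hit. On the place of the saddle point: the blind forecast that the transition state would be late does not hold: the saddle point is central.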